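`[H]/[N:2]=[C:7](/C)C#C.O=[CH:8][OH:5]`

We begin with the ring of six atoms that the reacting atoms form at the saddle point: C7, H8, C8, O5, H5, N2, and back to C7. Let us put the two reactants on the board, `[H]/[N:2]=[C:7](/C)C#C` and `O=[CH:8][OH:5]`. In the first, N2 carries one hydrogen and is double-bonded to C7, and C7 also bears a methyl group and an ethynyl group. In the second, C8 carries H8, a doubly bonded oxygen and O5, and O5 carries H5. Both of these hydrogens leave formic acid in this step: H8 passes from C8 to C7, and H5 passes from O5 to N2. Two bonds form, C7-H8 and N2-H5. Two bonds break, C8-H8 and O5-H5. C8-O5 rises to a double bond, and C7-N2 drops to a single bond. What stands on the right of the board is `C#CC(C)N`, with the triple bond as drawn on the left, and `O=C=O`.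

We keep the saddle point and the minima on both sides as optimised at B3LYP-D3(BJ)/def2-SVP in gas phase, and every further level is a single point on those geometries. How high is the saddle point above the separated molecules? What energy lies between the two sides? And how far does each barrier shift as we change the level on these geometries?

Energies are given in electronic energy at B3LYP-D3(BJ)/def2-SVP in the gas phase, unless something else is named, and a barrier is counted from the separated molecules. For the saddle point the calculation gives a barrier of 15.1 kcal/mol in electronic energy above the separated molecules at B3LYP-D3(BJ)/def2-SVP in the gas phase. For the step as a whole, the optimised minima give a reaction energy of -24.5 kcal/mol in electronic energy between the separate, relaxed molecules of the two sides at B3LYP-D3(BJ)/def2-SVP in the gas phase.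

Now the single points, one line on the board for each. The first line keeps the basis set of the geometry's own level. This single point returns a barrier of 19.8 kcal/mol in electronic energy above the separated molecules at B3LYP/def2-SVP//B3LYP-D3(BJ)/def2-SVP in the gas phase. For the two sides it yields a reaction energy of -24.0 kcal/mol in electronic energy between the separate, relaxed molecules of the two sides at B3LYP/def2-SVP//B3LYP-D3(BJ)/def2-SVP in the gas phase. Going from B3LYP-D3(BJ)/def2-SVP to B3LYP/def2-SVP//B3LYP-D3(BJ)/def2-SVP, in electronic energy in the gas phase, raises the barrier, counted from the separated molecules, by 4.7 kcal/mol.

The board gets a new line, with a new basis set. On the same geometries we now have a barrier of 26.4 kcal/mol in electronic energy above the separated molecules at M06-2X/def2-TZVP//B3LYP-D3(BJ)/def2-SVP in the gas phase. The step as a whole comes out at a reaction energy of -25.6 kcal/mol in electronic energy between the separate, relaxed molecules of the two sides at M06-2X/def2-TZVP//B3LYP-D3(BJ)/def2-SVP in the gas phase. Going from B3LYP-D3(BJ)/def2-SVP to M06-2X/def2-TZVP//B3LYP-D3(BJ)/def2-SVP, in electronic energy in the gas phase, raises the barrier, counted from the separated molecules, by 11.3 kcal/mol.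

The last line shares its basis set with the line above it. Here the saddle point carries a barrier of 25.8 kcal/mol in electronic energy above the separated molecules at ωB97M-V/def2-TZVP//B3LYP-D3(BJ)/def2-SVP in the gas phase. The two sides stand at a reaction energy of -25.8 kcal/mol in electronic energy between the separate, relaxed molecules of the two sides at ωB97M-V/def2-TZVP//B3LYP-D3(BJ)/def2-SVP in the gas phase. Going from B3LYP-D3(BJ)/def2-SVP to ωB97M-V/def2-TZVP//B3LYP-D3(BJ)/def2-SVP, in electronic energy in the gas phase, raises the barrier, counted from the separated molecules, by 10.7 kcal/mol.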